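Which groups sit on the reacting atoms? In `C=[C:7]=[N:1]C(C)=O`, N1 carries an acetyl group through its carbonyl carbon and is double-bonded to C7, and C7 is double-bonded on its other side to a methylene end. The partner `[CH4:9]` is methane: C9 carries H9 and three further hydrogens. C7 bears no hydrogen, and the carbonyl oxygen stands two bonds from N1.

The step as drawn is `C=[C:7]=[N:1]C(C)=O.[CH4:9]>>C=[C:7]([NH:1]C(C)=O)[CH3:9]`. A class here gathers steps in which the same bonds change; in this step a carbon-carbon bond forms, a hydrogen-nitrogen bond forms, a carbon-hydrogen bond breaks and a carbon-nitrogen double bond becomes a single bond; its fellow members are steps that start from two molecules, from a public data set, recomputed here. Of a structure only the changing bonds, and which of them have an atom in common, decide on membership; 10 non-hydrogen atoms is the largest member's size.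

Which bonds change, and between which atoms? Methane is split at C9-H9, which breaks. C9 goes to C7, where C9-C7 forms, and H9 goes to N1, where N1-H9 forms. N1-C7 drops to a single bond. At the saddle point the reacting atoms form a ring of four atoms: C9, C7, N1 and H9.

What is new in the product? In `C=[C:7]([NH:1]C(C)=O)[CH3:9]`, C7 now bears a methyl group beside N1 and the methylene end, and N1 bears the former H9 beside the acetyl group and C7.

On geometries from B3LYP-D3(BJ)/def2-SVP throughout: electronic energies in the gas phase, with barriers from the separated molecules. From B3LYP/def2-SVP to B3LYP-D3(BJ)/def2-SVP this step's barrier goes from 77.4 kcal/mol to 72.9 kcal/mol: by -4.5 kcal/mol. In its class, 76 steps computed alike, the same change comes to -4.4 kcal/mol in the median and to between -6.0 kcal/mol and -3.3 kcal/mol in eight of ten: this step lies inside that span. For a next step computed alike expect the barrier at B3LYP-D3(BJ)/def2-SVP within 1.6 kcal/mol of its barrier at B3LYP/def2-SVP plus the class's median: eight of ten or more of the counted steps lay inside. Taken as it is, this step's barrier at B3LYP/def2-SVP misses the one at B3LYP-D3(BJ)/def2-SVP by 4.5 kcal/mol; once the median is added the distance is 0.1 kcal/mol (the sum: 73.0 kcal/mol): within the allowance. The 76 steps counted include this step.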